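`C/[C:3](C(=O)C(F)(F)F)=[S+:8]\[O-:2].C[C:4]#[C:7]Br`

Swap the bromine on C7 for a hydroxymethyl group: what happens to the barrier of this ring closure?

I start from the drawing. The bromo member runs as `C/[C:3](C(=O)C(F)(F)F)=[S+:8]\[O-:2].C[C:4]#[C:7]Br>>C[C@@:3]1(C(=O)C(F)(F)F)[S:8][O:2][C:7](Br)=[C:4]1C`. One partner is `C/[C:3](C(=O)C(F)(F)F)=[S+:8]\[O-:2]`, with C3 double-bonded to S8. S8 carries a formal positive charge, and O2 on it carries a formal negative charge. The other partner is `C[C:4]#[C:7]Br`, with the triple bond between C4 and C7. I read off two new bonds: C3-C4 forms and O2-C7 forms. C3-S8 drops to a single bond, and C4-C7 drops to a double bond. The product `CC1=C(Br)OS[C@@]1(C)C(=O)C(F)(F)F` carries a ring of five atoms.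

The hydroxymethyl member brings in `C[C:4]#[C:7]CO` and ends at `C[C:4]1=[C:7](CO)[O:2][S:8][C@@:3]1(C)C(=O)C(F)(F)F`. The other partner is untouched. The varied group sits directly on C7, an atom that gains a bond.

I have three questions. How high is each barrier? Where does the bond at C7 stand at the transition state? What charges sit on the reacting atoms?

The barrier comes first. For the energies, what follows is electronic energy at ωB97M-V/def2-TZVP on geometries from B3LYP-D3(BJ)/def2-SVP in the gas phase, with each barrier counted from the separated molecules, wherever nothing else is named. On the swap itself, going from the bromo member to the hydroxymethyl member lowers the barrier in electronic energy above the separated molecules at ωB97M-V/def2-TZVP//B3LYP-D3(BJ)/def2-SVP in the gas phase by 5.2 kcal/mol, from 26.9 kcal/mol to 21.7 kcal/mol.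

Now I look at each transition state. For bonds and charges, bond orders are Wiberg bond orders in the IAO basis and charges are IAO charges, at B3LYP-D3(BJ)/def2-SVP.

The group stands on C7. The bond to ask about next is O2-C7, set against C3-C4. Which of the two has come further in the hydroxymethyl member? There, C3-C4 is further along than O2-C7 at the transition state of the hydroxymethyl member. How evenly do the two forming bonds change in each member? The synchronicity at the transition state of the hydroxymethyl member, 0.76, is smaller than that at the transition state of the bromo member, 0.90. I also want the overall progress. The two members are about the same in the mean share of their change in bond order that the two forming bonds have made and the charge on C4, all at the transition state. On the place of the saddle point along the path, the transition state is early in both members.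

Where does each step end? The reaction energy in electronic energy between the separate, relaxed molecules of the two sides at ωB97M-V/def2-TZVP//B3LYP-D3(BJ)/def2-SVP in the gas phase for the bromo member, -52.7 kcal/mol, is lower than that for the hydroxymethyl member, -50.1 kcal/mol.

Now the charges, beginning at the atom with the group. The charge on C7 at the transition state of the hydroxymethyl member, 0.04 e, is more positive than that at the transition state of the bromo member, -0.12 e. Next I check C3, the atom that bonds to C4. The charge on C3 at the transition state of the hydroxymethyl member, -0.15 e, is more positive than that at the transition state of the bromo member, -0.18 e. That leaves O2, the atom that bonds to C7. The charge on O2 at the transition state of the hydroxymethyl member, -0.70 e, is more negative than that at the transition state of the bromo member, -0.65 e.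

Does the charge on O2 go along with the barrier in this pair?

In this pair the lower barrier in electronic energy above the separated molecules at ωB97M-V/def2-TZVP//B3LYP-D3(BJ)/def2-SVP in the gas phase goes with the more negative charge on O2 at the transition state.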